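Bonds to sort out in `C/[N:5]=[N+:4](\C)[N-:9]C.N#CC[CH:6]=[CH2:2]>>C[N:5]1[N:4](C)[N:9](C)[C@H:6](CC#N)[CH2:2]1`.

As drawn, from left to right, this step is a 1,3-dipolar cycloaddition of an azimine to an alkene.

Two bonds form: N5-C2 and N9-C6. N5-N4 drops to a single bond, and C2-C6 drops to a single bond as well. The azimine is an open chain of three nitrogens with N4 in the middle, and each of N5, N4 and N9 carries one methyl group. As drawn, N4 bears the formal plus charge and N9 the formal minus charge, while N5 is the neutral end, double-bonded to N4. The alkene partner is a terminal one: C2 is its methylene end, and C6 carries one hydrogen and the cyanomethyl group. The product is a saturated five-membered ring of N5, N4, N9, C6 and C2, with no formal charge on any nitrogen. C6 is its one stereocentre, drawn with a defined configuration. The transition state of this step is exo.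

Barriers are heights above the separated molecules; the structures are the gas-phase ones throughout, and a solvent model is laid on them in single-point calculations; every barrier here is an electronic energy at B3LYP-D3(BJ)/def2-SVP.

This step has a barrier of 18.3 kcal/mol in a conductor-like polarizable continuum model of acetonitrile and one of 17.7 kcal/mol in the SMD (solvation model based on density) continuum model of acetonitrile: a change of -0.6 kcal/mol.

Taking the 224 counted steps of the class together, the same change of model shifts the barrier by -0.7 kcal/mol in the median, and by -1.2 kcal/mol to -0.3 kcal/mol in eight of ten; this step belongs to those counted and lies within that span.

Should a further step of the class come up, the estimate of the barrier in the SMD model of acetonitrile is the value in the conductor-like model of acetonitrile less 0.7 kcal/mol, in most cases within 0.5 kcal/mol, the farthest that the span runs from its median; the margin is on the shift alone, not on how true either model is; at 0.5 kcal/mol the margin is over half of the median's 0.7 kcal/mol: the rule says which way the barrier shifts rather than how far.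

Worked through for this step, 18.3 kcal/mol less 0.7 kcal/mol equals 17.6 kcal/mol; the barrier computed in the SMD model of acetonitrile is 17.7 kcal/mol, so that 0.1 kcal/mol lies between the two, inside the margin; with nothing taken off the gap would be 0.6 kcal/mol.

How often such an estimate holds was counted on some computed cases of the class; for further cases it may hold less often.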